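In the step `C[S@@:2](=O)[O:8][CH2:4][C:5](OC(F)(F)F)=[CH2:6]>>C[S@:2](=O)([CH2:6][C:5](OC(F)(F)F)=[CH2:4])=[O:8]`, C6-S2 has to form and C4-O8 has to break. The step drawn here, read from left to right, is a [2,3] rearrangement of an allyl sulfinate to an allyl sulfone. On the left of the drawing, the sulfur atom S2 carries a methyl group, a doubly bonded oxygen and the singly bonded O8. O8 is joined to the methylene carbon C4, and C4 to C5. C5 bears the trifluoromethoxy group and is doubly bonded to the methylene end C6. On the right, S2 carries the methyl group, two doubly bonded oxygens and C6. The drawing also demands changes next to the two reacting bonds: C5-C4 rises to a double bond, C6-C5 drops to a single bond, and O8-S2 rises to a double bond. The trifluoromethoxy group is drawn on C5 on both sides.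

What is open can be put as questions. Does an intermediate lie between the two structures? How far has each reacting bond come at the saddle point, and which of them has come further? Where does electron density go as the carbon-oxygen bond stretches? How high is the barrier, and where does the step end?

The path has a single stage, and the reacting atoms form a ring of five atoms at the transition state. The saddle point has lengths of 2.50 Å for C6-S2 and 2.04 Å for C4-O8 at the transition state. The optimised reactant has a C4-O8 distance of 1.42 Å at the reactant end of the path, and the optimised product has a C6-S2 distance of 1.83 Å at the product end of the path. For the progress of these bonds, the bond orders are of Wiberg's kind, in the IAO basis and the charges are IAO charges, at B3LYP-D3(BJ)/def2-SVP. The two reacting bonds appear as C6-S2 with a bond order of 0.25 at the transition state and C4-O8 with a bond order of 0.38. C6-S2 has covered 33% of the way to its product bond order, and C4-O8 has covered 61% of the way to its product bond order. Along the path C6-S2 lags behind C4-O8. The two bond changes show a synchronicity of 0.70 at the transition state. The transition state is central, and the two forming and breaking bonds have made 47% of their change in bond order on average at the transition state.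

The charges speak to the question of electron density. The calculation places a charge of -0.57 e on O8 at the reactant end of the path and a charge of -0.74 e on O8 at the transition state. The sulfur atom shows a charge of 1.23 e on S2 at the reactant end of the path and a charge of 1.45 e on S2 at the transition state.

The energies remain. For these, the level is PBE0-D3(BJ)/def2-TZVP//B3LYP-D3(BJ)/def2-SVP in the gas phase, the energies are given in free energy (harmonic, 1 M) and a barrier is counted from the reactant at its lowest located minimum, unless something else is named. The climb to the saddle point comes out as a barrier of 32.3 kcal/mol above the reactant at its lowest located minimum, in free energy (harmonic, 1 M) at PBE0-D3(BJ)/def2-TZVP//B3LYP-D3(BJ)/def2-SVP in the gas phase. The step ends with a reaction energy that comes to -13.4 kcal/mol between the reactant and the product, each at its lowest located minimum, in free energy (harmonic, 1 M) at PBE0-D3(BJ)/def2-TZVP//B3LYP-D3(BJ)/def2-SVP in the gas phase.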